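In `C[C:5](C)=[C:2]=O.Cl[C:8]#[CH:7]>>C[C:5]1(C)[C:2](=O)[C:8](Cl)=[CH:7]1`, two methyl groups sit on C5 and a chlorine atom sits on C8, while C7 carries one hydrogen atom and C2 carries its oxygen atom and no other substituent. As drawn, from left to right, this step is a [2+2] cycloaddition of a ketene with an alkyne to a cyclobutenone. One reactant, `C[C:5](C)=[C:2]=O`, is dimethylketene: C5, C2 and the oxygen atom form a chain joined by two consecutive double bonds, with both methyl groups at its carbon end. C2 stands between the two double bonds and has two neighbours; C5 has three. The other reactant, `Cl[C:8]#[CH:7]`, is chloroethyne, two carbon atoms joined by a triple bond. Its two ends differ: C8 is the chlorine-bearing carbon and C7 the hydrogen-bearing one. As drawn, the dimethyl-substituted C5 is paired with the hydrogen-bearing C7, and the central ketene carbon C2 with the chlorine-bearing C8. Two bonds form, C5-C7 and C2-C8. Between the atoms already joined, C5-C2 drops to a single bond and C8-C7 drops to a double bond. The carbon-oxygen double bond at C2 stays as drawn, and no substituent leaves any atom. The product `C[C:5]1(C)[CH:7]=[C:8](Cl)[C:2]1=O` contains a new four-membered ring of carbon atoms. C5 in it is a quaternary centre with its two methyl groups, C2 is a ring ketone carbon, and C8 and C7 are the alkene carbons, bearing chlorine and hydrogen. The geometries come from B3LYP-D3(BJ)/def2-SVP; the barriers, electronic energies in the gas phase, count from the separated molecules. This step's barrier is 24.1 kcal/mol at B3LYP-D3(BJ)/def2-SVP and 31.0 kcal/mol at ωB97M-V/def2-TZVP: it moves by +6.9 kcal/mol. Of its class 51 steps are computed alike: for them that move has a median of +6.7 kcal/mol, and eight of ten lie between +5.7 kcal/mol and +7.8 kcal/mol: this step lies inside that span. For a next step of this class computed alike: add the class's median to the barrier at B3LYP-D3(BJ)/def2-SVP and allow for 1.1 kcal/mol: in eight of ten or more of these steps the sum lay that near the barrier at ωB97M-V/def2-TZVP. For this step too the sum came within the allowance: 30.8 kcal/mol, 0.2 kcal/mol from its barrier at ωB97M-V/def2-TZVP; without the median added the miss is 6.9 kcal/mol; this step is one of the 51 steps counted.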